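`C(C[CH2:5][N:6]([c:4]1[n:3]c2ccc(Cl)cc2s1)[C:7]([CH:2]1CC1)=[O:1])C`

Look first at what flanks the amide. The carbonyl carbon C7 carries O1 and, through C2, a cyclopropyl ring, while the nitrogen N6 carries a butyl chain through C5 and a chlorinated benzothiazole through C4, the ring carbon between sulfur and N3. Here is the molecule: `C(C[CH2:5][N:6]([c:4]1[n:3]c2ccc(Cl)cc2s1)[C:7]([CH:2]1CC1)=[O:1])C`. The moving part is C7-N6. No bond forms or breaks: this is a rotation around the carbon-nitrogen bond of an N-aryl amide. The butyl chain and the benzothiazole on N6 are the groups to watch. The source of energies and coordinates is OrbMol v2, which is a neural network potential.

The forecaster had the drawing, the type of step and a note on the start, and no number. The forecaster reasoned that the nitrogen shared its lone pair: the electron-poor benzothiazole pulled on it through C4, with N3 as acceptor, and the cyclopropyl ring gave a little into the carbonyl, leaving the amide link weaker than in a simple dialkyl amide, while crowding at the tertiary nitrogen unsettled the start a little further. In the start, the forecaster pictured C4 on the oxygen side, with the ring lying in the amide plane, its sulfur in an attractive contact with O1 and N3 turned toward C5. In the end, the forecaster saw the ring facing the cyclopropyl group and turned out of plane, giving up that contact and some conjugation while C5 sat comfortably beside O1. Relief from some dipole repulsion was thought to soften that penalty, and the forecaster committed to an end lying slightly above the start. At the saddle, the forecaster pictured the nitrogen lone pair leaving the carbonyl, the axis stretching, and the nitrogen going partly pyramidal while staying conjugated to the ring.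

Now the calculation, beginning with the groups on N6. C4 and C5 trade places: C4 is on the side of O1 in the form it leaves, C5 in the form it reaches. The dihedral angle O1-C7-N6-C5 runs from about -175° in the form it leaves to 86° at the saddle and to about 10° in the form it reaches. The dihedral angle O1-C7-N6-C4 passes from about 5° through -73° in the transition structure to about -155°.

Next come the bonds around the amide carbon. C7-N6 moves from 1.38 Å in the form it leaves to 1.45 Å at the transition state and to 1.40 Å in the form it reaches. The guess for the axis at the saddle point, 1.44 Å, ended up 0.01 Å too short. C7-O1 is 1.22 Å in the form it leaves, 1.20 Å at the saddle point and 1.21 Å in the form it reaches. C7-C2 is 1.49 Å in the form it leaves, 1.48 Å in the transition state and 1.48 Å in the form it reaches.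

Turning to the nitrogen, at the saddle point the total of the bond angles around N6 comes to about 355°; it is 360° in the form it leaves and 359° in the form it reaches. Just one of the two ways over the top was calculated. The benzothiazole deserves its own line. N6-C4 turns as well on the way. The twist about N6-C4 (zero when flat) goes from about 0° in the form it leaves to about 5° at the saddle point and to about 35° in the form it reaches.

Now the energies. Energies are gas-phase electronic energy, measured from the starting form. The path crosses a barrier of 14.7 kcal/mol. The path began from a single starting conformer. The forecast of 14.0 kcal/mol for the barrier came out 0.7 kcal/mol too low. The end lies 3.6 kcal/mol above the start. The guess for end minus start, 1.5 kcal/mol, was 2.1 kcal/mol too low. The calculation also gives a return barrier of 11.1 kcal/mol. OrbMol v2 imitates ωB97M-V with def2-TZVPD.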